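The bonds to be made and broken, named by their atom labels, are read off the reaction as drawn: `C/[C:7](=[N:3]\N)[CH:9](C)[CH:2]=O>>C/[C:7]([N:3](N)[CH:2]=O)=[CH:9]/C`. What is called its class here: steps of two public data sets, computed anew, whose bonds form, break and change in order between the same elements and in the same pattern as this one's. C2-N3 forms and C9-C2 breaks. C9-C7 rises to a double bond and C7-N3 drops to a single bond. The reactant `C/[C:7](=[N:3]\N)[CH:9](C)[CH:2]=O` is an open chain: a hydrazone of a ketone, with an aldehyde group on the neighbouring carbon. C7 is the hydrazone carbon; it bears a methyl group, is double-bonded to N3 and is singly bonded to C9. N3 bears an amino group as its one substituent besides C7. C9 bears one hydrogen, a methyl group and the formyl carbon C2. C2 bears one hydrogen and a doubly bonded oxygen, and C9 is its only link to the rest of the chain. The formyl group thus changes its point of attachment from C9 to N3, an atom two bonds along the chain. The amino group, both methyl groups and the carbon-oxygen double bond appear in the same form on both sides, every hydrogen stays on its atom, and both structures are drawn neutral. At the saddle point the reacting atoms C2, N3, C7 and C9 form a ring of four atoms. The product `C/[CH:9]=[C:7](/C)[N:3](N)[CH:2]=O` has a carbon-carbon double bond between C7 and C9 and a formyl group on nitrogen. N3 now bears the amino group, C2 and C7, while C9 bears its hydrogen and its methyl group.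
Counted from the minimum at the reactant end of the path: electronic energies, gas phase, geometries from B3LYP-D3(BJ)/def2-SVP throughout. 43.1 kcal/mol at M06-2X/def2-TZVP, 43.2 kcal/mol at ωB97M-V/def2-TZVP: this step's barrier moves by +0.1 kcal/mol between the two. For that change the class's median is -0.1 kcal/mol over 282 steps computed alike; eight of ten lie between -0.8 kcal/mol and +1.0 kcal/mol; this step lies inside that span. The class's median move, -0.1 kcal/mol, is small: what counts on a next step of this class computed alike is the allowance: the barrier at M06-2X/def2-TZVP with the median added came within 1.1 kcal/mol of the barrier at ωB97M-V/def2-TZVP in eight of ten or more of these steps. On this step itself 43.1 kcal/mol with the median added gives 43.0 kcal/mol, 0.2 kcal/mol from the 43.2 kcal/mol at ωB97M-V/def2-TZVP: within that allowance; with nothing added the two barriers lie 0.1 kcal/mol apart; this step is one of the 282 steps counted.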